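The forecaster's first thought on seeing the structures would go to the four-membered ring on the left of the step. The step is drawn as `C[Si](C)(C)[C@@H:2]1[C:1](=O)[CH:3]=[C:7]1c1ccncc1>>C[Si](C)(C)/[CH:2]=[C:7](\c1ccncc1)[CH:3]=[C:1]=O`. The step drawn here, read from left to right, is an electrocyclic ring opening of a cyclobutenone to a vinylketene. The ring holds C1, C2, C3 and C7. C1 carries the carbonyl oxygen, C2 carries the trimethylsilyl group and a hydrogen, and C7 carries the pyridyl ring. Only C1-C2 breaks. C1-C3 rises to a double bond, C7-C2 rises to a double bond, and C3-C7 drops to a single bond.

The forecaster reasoned that opening the four-membered ring would drive the step. The forecaster expected the trimethylsilyl group on C2 to turn outward and to donate into the developing pi system as the ring bond stretched. The pyridyl ring on C7 should stabilise the transition state through conjugation, though as a weaker donor than a phenyl ring it should give only a small gain. The carbonyl group should lower the barrier relative to a plain cyclobutene, because the forming ketene would be a stabilised unsaturation. The forecaster reasoned from a cyclobutenone baseline to a barrier estimate, with the silyl and aryl groups allowed for. The forecaster also guessed a length for the breaking bond at the transition state. The new double bonds should be only partly formed at that point, and the forecaster concluded that the transition state would be central.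

The level is ωB97M-V/def2-TZVP//B3LYP-D3(BJ)/def2-SVP in the gas phase and the energies are given in electronic energy, unless something else is named; a barrier is counted from the reactant at its lowest located minimum. Read from left to right, the step has a reaction energy in electronic energy between the separate, relaxed molecules of the two sides at ωB97M-V/def2-TZVP//B3LYP-D3(BJ)/def2-SVP in the gas phase that comes to 1.2 kcal/mol. For the climb to the saddle point, the calculation gives a 27.8 kcal/mol barrier in electronic energy above the reactant at its lowest located minimum at ωB97M-V/def2-TZVP//B3LYP-D3(BJ)/def2-SVP in the gas phase. The blind forecast of 26.0 kcal/mol for the barrier in electronic energy above the reactant at its lowest located minimum at ωB97M-V/def2-TZVP//B3LYP-D3(BJ)/def2-SVP in the gas phase was 1.8 kcal/mol too low, which counts as a hit. The path has a single stage.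

The optimised structures show C1-C2 at 1.57 Å at the reactant end of the path and C1-C2 at 2.12 Å at the transition state. The forecast of 2.12 Å for C1-C2 was exactly right, which counts as a hit.

The charges are IAO charges and the bond orders are of Wiberg's kind, in the IAO basis, at B3LYP-D3(BJ)/def2-SVP. The carbonyl carbon appears as C1 with a charge of 0.38 e at the reactant end of the path, then as C1 with a charge of 0.40 e at the transition state. The silyl-bearing ring carbon appears as C2 with a charge of -0.44 e at the reactant end of the path, then as C2 with a charge of -0.52 e at the transition state. The opening ring bond shows a bond order of 0.43 for C1-C2. C1-C2 stands at 57% of its change in bond order. The other three bonds on the path show a bond order of 1.34 for C1-C3, a bond order of 1.28 for C7-C2 and a bond order of 1.37 for C3-C7. The blind forecast that the transition state would be central holds: the transition state is central.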